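`CN1[CH2:6][CH:1]=[C:7](c2ccccc2F)[CH2:9]1`

Notes on one saddle point, for later. Start with the ring as drawn: five atoms, one of them a nitrogen that carries a methyl group. The two ring carbons bonded to that nitrogen, C6 and C9, are both methylene carbons, and each has a hydrogen that matters here: H6 on C6, H9 on C9. Between them sits the ring double bond C1-C7. C1 carries one hydrogen, and C7 carries the aryl group, a phenyl ring with a fluorine ortho to the link. That puts the aryl group right next to C9, on the carbon bonded to it.

The step in full: `CN1[CH2:6][CH:1]=[C:7](c2ccccc2F)[CH2:9]1>>Cn1[cH:6][cH:1][c:7](-c2ccccc2F)[cH:9]1.[H][H]`. The step drawn here, read from left to right, is a loss of dihydrogen from a five-membered ring (a 1,4-elimination across the ring).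

Reading the two sides against each other: H6-C6 breaks, C9-H9 breaks, and the new bond is H6-H9. In the ring, C6-C1 and C7-C9 each gain double-bond character, and C1-C7 drops to a single bond.

The saddle point and the minima on both sides were optimised at B3LYP-D3(BJ)/def2-SVP. Every other level here is a single point on those geometries. How high is the barrier at each level, how large is the reaction energy, and how far does each barrier sit from the one at the level of the geometries?

The level is B3LYP-D3(BJ)/def2-SVP in the gas phase and the energies are given in electronic energy, unless something else is named; a barrier is counted from the reactant at its lowest located minimum. The calculation gives a barrier of 45.8 kcal/mol in electronic energy above the reactant at its lowest located minimum at B3LYP-D3(BJ)/def2-SVP in the gas phase. Between the two sides it finds a 4.2 kcal/mol reaction energy in electronic energy between the separate, relaxed molecules of the two sides at B3LYP-D3(BJ)/def2-SVP in the gas phase.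

Next comes B3LYP/6-31G(d). The saddle point now stands at a barrier of 50.1 kcal/mol in electronic energy above the reactant at its lowest located minimum at B3LYP/6-31G(d)//B3LYP-D3(BJ)/def2-SVP in the gas phase. The step carries a 4.6 kcal/mol reaction energy in electronic energy between the separate, relaxed molecules of the two sides at B3LYP/6-31G(d)//B3LYP-D3(BJ)/def2-SVP in the gas phase. In electronic energy in the gas phase, the change from B3LYP-D3(BJ)/def2-SVP to B3LYP/6-31G(d)//B3LYP-D3(BJ)/def2-SVP raises the barrier, counted from the reactant at its lowest located minimum, by 4.3 kcal/mol.

Then comes a pair of levels, one basis set after the other. The first of the pair yields a barrier of 48.9 kcal/mol in electronic energy above the reactant at its lowest located minimum at ωB97X-D/def2-SVP//B3LYP-D3(BJ)/def2-SVP in the gas phase, alongside a 6.8 kcal/mol reaction energy in electronic energy between the separate, relaxed molecules of the two sides at ωB97X-D/def2-SVP//B3LYP-D3(BJ)/def2-SVP in the gas phase. In electronic energy in the gas phase, the change from B3LYP-D3(BJ)/def2-SVP to ωB97X-D/def2-SVP//B3LYP-D3(BJ)/def2-SVP raises the barrier, counted from the reactant at its lowest located minimum, by 3.1 kcal/mol. The second of the pair yields a barrier of 49.4 kcal/mol in electronic energy above the reactant at its lowest located minimum at ωB97X-D/def2-TZVP//B3LYP-D3(BJ)/def2-SVP in the gas phase, alongside a 6.2 kcal/mol reaction energy in electronic energy between the separate, relaxed molecules of the two sides at ωB97X-D/def2-TZVP//B3LYP-D3(BJ)/def2-SVP in the gas phase. In electronic energy in the gas phase, the change from B3LYP-D3(BJ)/def2-SVP to ωB97X-D/def2-TZVP//B3LYP-D3(BJ)/def2-SVP raises the barrier, counted from the reactant at its lowest located minimum, by 3.6 kcal/mol.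

That leaves one last level. For this last one, the notes record a barrier of 47.9 kcal/mol in electronic energy above the reactant at its lowest located minimum at ωB97M-V/def2-TZVP//B3LYP-D3(BJ)/def2-SVP in the gas phase, alongside a 6.0 kcal/mol reaction energy in electronic energy between the separate, relaxed molecules of the two sides at ωB97M-V/def2-TZVP//B3LYP-D3(BJ)/def2-SVP in the gas phase. In electronic energy in the gas phase, the change from B3LYP-D3(BJ)/def2-SVP to ωB97M-V/def2-TZVP//B3LYP-D3(BJ)/def2-SVP raises the barrier, counted from the reactant at its lowest located minimum, by 2.2 kcal/mol.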